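`CO[C:9]1=[N:6][C@H:5](COC(C)=O)[CH2:7]1`

Look at the reactant: a four-membered ring. C9 carries a methoxy group, C5 carries an acetoxymethyl side chain, C7 is a plain methylene joined to both, and N6 bears no substituent and is doubly bonded to C9. Here is the step as drawn: `CO[C:9]1=[N:6][C@H:5](COC(C)=O)[CH2:7]1>>CO[C:9](/[N:6]=[CH:5]/COC(C)=O)=[CH2:7]`. The step drawn here, read from left to right, is a four-electron ring opening of a 1-azetine.

What has to happen, bond by bond? C7-C5 breaks. C7-C9 rises to a double bond, N6-C5 rises to a double bond, and C9-N6 drops to a single bond. That leaves you with a few questions. How far has C7-C5 stretched at the saddle point? How far have the other three bonds moved by then? Does either end of the breaking bond change its charge?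

Start with the stretch. The optimised structures have C7-C5 at 1.56 Å at the reactant end of the path and C7-C5 at 2.17 Å at the transition state.

Now the bond orders, and by bond order is meant the Wiberg bond order in the IAO basis, by charge the IAO charge, at B3LYP-D3(BJ)/def2-SVP. For the breaking bond you find a bond order of 0.55 for C7-C5 at the transition state, and C7-C5 has covered 48% of the way to its product bond order. The two bonds on their way to double bonds show a bond order of 1.30 for C7-C9 and a bond order of 1.34 for N6-C5. The remaining bond of the set shows a bond order of 1.43 for C9-N6.

Where does that put the saddle point between reactant and product? The transition state is central, and along the path the bonds change in one stage.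

What about the charges? At one end of the breaking bond, compare C7 with a charge of -0.30 e at the reactant end of the path with C7 with a charge of -0.39 e at the transition state. At the other end, compare C5 with a charge of 0.02 e at the reactant end of the path with C5 with a charge of 0.06 e at the transition state.

So how high is the climb? For the energies, the level is ωB97M-V/def2-TZVP//B3LYP-D3(BJ)/def2-SVP in the gas phase and the energies are given in electronic energy with zero-point energy, unless something else is named; a barrier is counted from the minimum at the reactant end of the path. The calculation gives you a barrier in electronic energy with zero-point energy above the minimum at the reactant end of the path at ωB97M-V/def2-TZVP//B3LYP-D3(BJ)/def2-SVP in the gas phase that comes to 36.9 kcal/mol.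

What happens once a polar continuum surrounds the molecule? Going from the gas phase to the SMD (solvation model based on density) continuum model of acetonitrile at B3LYP-D3(BJ)/def2-SVP, in electronic energy, raises the barrier, counted from the reactant at its lowest located minimum, by 1.1 kcal/mol.

And where does the step end? It closes with a reaction energy of 8.3 kcal/mol in electronic energy with zero-point energy between the minima at the two ends of the path at ωB97M-V/def2-TZVP//B3LYP-D3(BJ)/def2-SVP in the gas phase.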